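Start with what sits on the reacting atoms. In the ketene `CO[C:2](C)=[C:8]=O`, C2 carries a methoxy group and a methyl group and is doubly bonded to C8, and C8 carries a doubly bonded oxygen at its other end. In the aldehyde `CC(C)[CH:9]=[O:5]`, C9 carries an isopropyl group and a hydrogen and is doubly bonded to O5.

Which bonds have to change? Two new bonds form, C2-C9 and C8-O5. C2-C8 drops to a single bond, and C9-O5 drops to a single bond too. The product `CO[C@]1(C)C(=O)O[C@H]1C(C)C` holds a four-membered ring.

What would one expect from these structures alone, and which new bond should come first? The forecaster reasoned that C8 was the most electrophilic atom present. It expected a lone pair of O5 to attack that carbon. The forecaster reasoned that the methyl and methoxy groups on C2 and the isopropyl group on C9 would hold C2-C9 back. C8-O5 should therefore form first, and C2-C9 should close afterwards.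

What shape should the path have? The forecaster pictured one saddle point and no intermediate minimum, with the two bonds made one after the other. It concluded that the path would run in two stages. The transition state would be early, since the bond making should be only partial there.

And how hard should the climb be? The forecaster argued that the aldehyde oxygen would be a modest nucleophile and that the electron-rich ketene would be only weakly electrophilic. From this it estimated a height for the barrier.

How high is the pass, then? Barriers are counted from the complex of the two partners; unless something else is named they are given in electronic energy, in the gas phase, at B3LYP-D3(BJ)/def2-SVP. The calculation places the top of the climb at a barrier of 23.6 kcal/mol in electronic energy above the complex of the two partners at B3LYP-D3(BJ)/def2-SVP in the gas phase. Recounted at a second level, the same step has a barrier of 25.1 kcal/mol in electronic energy above the complex of the two partners at ωB97M-V/def2-TZVP//B3LYP-D3(BJ)/def2-SVP in the gas phase. The blind forecast of 22.0 kcal/mol for the barrier in electronic energy above the complex of the two partners at B3LYP-D3(BJ)/def2-SVP in the gas phase lies 1.6 kcal/mol under the calculated value and counts as a hit.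

Where on the path does this pass lie? The transition state comes at 25% of the stretch of the path in which the bonds change. By bond order is meant the Wiberg bond order in the IAO basis, by charge the IAO charge. The blind forecast that the transition state would be early holds: judged by how far the bond changes have come, the transition state is early.

What does the molecule look like on the far side of the pass? The things to look at there are the lengths and bond orders of C2-C9 and C8-O5. At 50% of the stretch of the path in which the bonds change the electronic energy at B3LYP-D3(BJ)/def2-SVP in the gas phase is 15.6 kcal/mol above the complex of the two partners, with C2-C9 at 2.11 Å (bond order 0.59), C8-O5 at 1.43 Å (0.85).

The product end of the stretch is the next place to look, with the same two bonds in view. At 99% of that stretch the energy is -13.6 kcal/mol, with C2-C9 at 1.61 Å (bond order 0.91), C8-O5 at 1.37 Å (1.01).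

Now the shape of the whole path. The blind forecast that the path would run in two stages does not hold: the path has a single stage.

And the sequence of the two new bonds? The forecast that C8-O5 would change before C2-C9 along the path has the numbers leaning in its favour: they put C8-O5 ahead, though not by enough on every measure for a firm call.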